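`FC(F)(F)[C@@H:2]([CH2:9][CH:3]=[CH2:1])[C:8](F)=[CH2:7]`

The ring of atoms in which the bonds change runs C1, C3, C9, C2, C8, C7, and the reaction as drawn shows it: `FC(F)(F)[C@@H:2]([CH2:9][CH:3]=[CH2:1])[C:8](F)=[CH2:7]>>FC(F)(F)/[CH:2]=[C:8](\F)[CH2:7][CH2:1][CH:3]=[CH2:9]`. What has to be read off before any energy enters? In the reactant, C1-C3 and C8-C7 are double bonds, and C1 and C7 are both methylene ends. C9 is a methylene carbon joining C3 to C2, C2 carries a hydrogen and the trifluoromethyl group, and C8 carries the fluorine. Across the ring, C1-C7 is the new bond and C9-C2 is lost. C3-C9 rises to a double bond and so does C2-C8, while C1-C3 drops to a single bond and so does C8-C7. In the product, C2 still holds the trifluoromethyl group, C8 still holds its fluorine, and C9 has become a methylene end. As drawn, from left to right, this step is a Cope rearrangement.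

The calculation has the six reacting atoms in a chair at the saddle point. A sceptic now asks what a quoted barrier for this saddle point is worth. Which kind of energy is meant, counted from which zero, and by which method? Does the figure stay put when the method changes?

One convention has to be fixed: what follows is electronic energy at ωB97M-V/def2-TZVP on geometries from B3LYP-D3(BJ)/def2-SVP in the gas phase, with each barrier counted from the reactant at its lowest located minimum, wherever nothing else is named. On that footing the step has a 39.5 kcal/mol barrier above the reactant at its lowest located minimum, in electronic energy at ωB97M-V/def2-TZVP//B3LYP-D3(BJ)/def2-SVP in the gas phase.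

Is that the barrier, or one barrier among several? To find out, hold the geometries still and change nothing but the method behind the energy. Side by side, the barrier in electronic energy above the reactant at its lowest located minimum in the gas phase, always with the saddle point and the minima on both sides as optimised at B3LYP-D3(BJ)/def2-SVP, comes to 33.2 kcal/mol at B3LYP-D3(BJ)/def2-SVP, 32.1 kcal/mol at B3LYP-D3(BJ)/6-31G(d), 36.6 kcal/mol at M06-2X/6-31G(d), 37.6 kcal/mol at M06-2X/def2-TZVP and 39.5 kcal/mol at ωB97M-V/def2-TZVP.

How far does each method stand from the one that supplied the geometries? Take them one at a time. To begin, with B3LYP-D3(BJ)/def2-SVP as the reference, B3LYP-D3(BJ)/6-31G(d)//B3LYP-D3(BJ)/def2-SVP gives a barrier, counted from the reactant at its lowest located minimum, that is 1.1 kcal/mol lower, in electronic energy in the gas phase. Next, with B3LYP-D3(BJ)/def2-SVP as the reference, M06-2X/6-31G(d)//B3LYP-D3(BJ)/def2-SVP gives a barrier, counted from the reactant at its lowest located minimum, that is 3.4 kcal/mol higher, in electronic energy in the gas phase. The remaining comparison runs the same way: with B3LYP-D3(BJ)/def2-SVP as the reference, M06-2X/def2-TZVP//B3LYP-D3(BJ)/def2-SVP gives a barrier, counted from the reactant at its lowest located minimum, that is 4.4 kcal/mol higher, in electronic energy in the gas phase.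

One question is still open: where does the step lead, once the new bond stands at the far side of the saddle point? The step has a reaction energy of 1.4 kcal/mol between the minima at the two ends of the path, in electronic energy at B3LYP-D3(BJ)/def2-SVP in the gas phase. It has a reaction energy of 1.8 kcal/mol between the minima at the two ends of the path, in electronic energy at ωB97M-V/def2-TZVP//B3LYP-D3(BJ)/def2-SVP in the gas phase.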